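The step on the page is `CC/[CH:9]=[CH:2]/[CH:4]=[CH2:5].c1cc(C[CH:7]=[O:8])co1>>CC[C@@H:9]1[CH:2]=[CH:4][CH2:5][O:8][C@@H:7]1Cc1ccoc1`. On the open-chain partner, C9 carries an ethyl group and C5 is a bare methylene end. The aldehyde carbon C7 carries one hydrogen and a methylene link to a furan ring, and O8 is the aldehyde oxygen. Two bonds form: C9-C7 and C5-O8. C2-C4 rises to a double bond. C9-C2 drops to a single bond, C4-C5 drops to a single bond, and C7-O8 drops to a single bond. The ring in the product has six atoms: C9, C2, C4, C5, O8 and C7. The step drawn here, read from left to right, is a hetero-Diels-Alder reaction of a diene with a heterodienophile. At the saddle point the reacting atoms form a ring of six atoms, and the arrangement is endo.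

How high is the barrier for this step? What becomes of that number when the kind of energy changes, and from which point does the count start?

One convention has to be fixed for a number to mean anything: energies are given in electronic energy at ωB97M-V/def2-TZVP//B3LYP-D3(BJ)/def2-SVP in the gas phase and a barrier is counted from the separated molecules, unless something else is named. On that footing the calculation finds a barrier of 25.0 kcal/mol at ωB97M-V/def2-TZVP//B3LYP-D3(BJ)/def2-SVP in the gas phase, in electronic energy, above the separated molecules. The zero-point correction is the first setting to change, and it brings a barrier of 27.4 kcal/mol at ωB97M-V/def2-TZVP//B3LYP-D3(BJ)/def2-SVP in the gas phase, in electronic energy with zero-point energy, above the separated molecules.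

The enthalpy of activation is the heat that has to be put in, at constant pressure, to take the starting material to the saddle point. For this pair the figure is a barrier of 26.3 kcal/mol at ωB97M-V/def2-TZVP//B3LYP-D3(BJ)/def2-SVP in the gas phase, in enthalpy, above the separated molecules. Free energy comes next, with a barrier of 41.3 kcal/mol at ωB97M-V/def2-TZVP//B3LYP-D3(BJ)/def2-SVP in the gas phase, in free energy (harmonic, 1 atm), above the separated molecules. The treatment of the low modes is a further setting, and it brings a barrier of 42.0 kcal/mol at ωB97M-V/def2-TZVP//B3LYP-D3(BJ)/def2-SVP in the gas phase, in free energy (low modes after Grimme, 1 atm), above the separated molecules. The standard state is the last setting, with a barrier of 39.4 kcal/mol at ωB97M-V/def2-TZVP//B3LYP-D3(BJ)/def2-SVP in the gas phase, in free energy (harmonic, 1 M), above the separated molecules and a barrier of 40.1 kcal/mol at ωB97M-V/def2-TZVP//B3LYP-D3(BJ)/def2-SVP in the gas phase, in free energy (low modes after Grimme, 1 M), above the separated molecules.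

Now the starting point. So far the zero has been the two separated molecules. The path itself begins at the complex of the two partners, a minimum of its own. That same saddle point carries a barrier of 27.0 kcal/mol at ωB97M-V/def2-TZVP//B3LYP-D3(BJ)/def2-SVP in the gas phase, in electronic energy, above the complex of the two partners. On the free-energy scale the figure is a barrier of 32.8 kcal/mol at ωB97M-V/def2-TZVP//B3LYP-D3(BJ)/def2-SVP in the gas phase, in free energy (harmonic, 1 atm), above the complex of the two partners.

And in the calculation that supplied the geometries, how far apart do the two zeros lie? Counted from the complex of the two partners the barrier in electronic energy at B3LYP-D3(BJ)/def2-SVP in the gas phase is 3.2 kcal/mol higher than counted from the separated molecules. One caution: in a basis of this size each partner borrows the other's basis functions once the two are close, which lowers the complex and the transition state by a few kcal/mol against the separated molecules (basis-set superposition).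

The path ends at the product, `CC[C@@H]1C=CCO[C@@H]1Cc1ccoc1`. The step has a reaction energy of -17.7 kcal/mol at ωB97M-V/def2-TZVP//B3LYP-D3(BJ)/def2-SVP in the gas phase, in electronic energy, between the minima at the two ends of the path. The geometry level has a reaction energy of -15.5 kcal/mol at B3LYP-D3(BJ)/def2-SVP in the gas phase, in electronic energy, between the minima at the two ends of the path.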